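Let us start from the bonds, with the whole step on the board: `C/[CH:4]=[CH:9]/[CH2:7][O:1]/[CH:8]=[CH:2]\C#N>>C[C@H:4]([CH:9]=[CH2:7])[C@@H:2](C#N)[CH:8]=[O:1]`. As drawn we have a crotyl group joined through an ether oxygen to a vinyl group that bears a cyano group; the product is an aldehyde with a terminal vinyl group. One bond forms, C2-C4, and one bond breaks, O1-C7. The reacting atoms close a ring of six atoms at the transition state, a chair.

In the order reactant end of the path, transition state, product end, the bonds that change have these Wiberg orders (IAO basis, at B3LYP-D3(BJ)/def2-SVP): C2-C4 0.00, 0.25, 0.94; O1-C7 0.91, 0.30, 0.00; C8-O1 1.13, 1.51, 1.97; C7-C9 1.03, 1.48, 1.98; C2-C8 1.71, 1.38, 0.95; C9-C4 1.91, 1.46, 1.01.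

O1-C7 is the bond from the ether oxygen to the allylic methylene group, and C2-C4 joins the carbon that carries the cyano group to the carbon that carries the methyl group. For these two the calculation finds that of the bonds that form or break, O1-C7, which breaks, has come furthest at the transition state, 67% of its change in bond order, and C2-C4, which forms, least, 27%. Over the bonds that form or break (C2-C4 and O1-C7), and not over those that only change their order, the synchronicity at the transition state comes to 0.57; at 1 all of them would have gone through the same share of their change in bond order. O1-C7 makes up 55% of the stretching of the two forming and breaking bonds in the transition state's imaginary mode (330i cm-1): the largest share.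

In e, and once more in the order reactant end of the path, transition state, product end, the labelled atoms bear these IAO charges, at B3LYP-D3(BJ)/def2-SVP: C2 -0.27, -0.26, -0.18; C8 0.11, 0.18, 0.28; O1 -0.30, -0.42, -0.34; C7 -0.04, -0.12, -0.28; C9 -0.17, -0.16, -0.13; C4 -0.11, -0.02, -0.08.

O1 is the ether oxygen of the starting molecule and the carbonyl oxygen of the aldehyde, with the methylene carbon on one side of it and the vinyl carbon on the other. Computed on the atoms, the largest shift toward negative charge among the labelled atoms on the way to the transition state is O1's: 0.12 e. Reactant end of the path, transition state, product end: in that order, the sum of the Wiberg orders of the changing bonds that end at one atom: O1 (O1-C7 and C8-O1): 2.04, 1.81, 1.97, the transition state's the lowest of the three.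

For the passage of the allyl vinyl ether through its chair of six reacting atoms we arrive at a 31.3 kcal/mol barrier in electronic energy above the reactant at its lowest located minimum at ωB97M-V/def2-TZVP//B3LYP-D3(BJ)/def2-SVP in the gas phase.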